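Which groups sit on the reacting atoms here? Read them off the drawing: `N#Cc1ccc(/[C:4]([CH:7]=[CH2:6])=[CH:1]/[CH:10]=[CH:2]\[CH3:8])cc1>>N#Cc1ccc([C:4](=[CH:7]/[CH3:6])/[CH:1]=[CH:10]\[CH:2]=[CH2:8])cc1`. As drawn, from left to right, this step is a [1,7]-sigmatropic hydrogen shift.

Start at the migrating hydrogen. H8 is one of the three hydrogens of a methyl group, C8, and C8 is bonded to C2. C2 and C10 each carry one hydrogen and are joined by a double bond. C10 is joined by a single bond to C1, which bears one hydrogen and is double-bonded to C4. What does C4 carry besides C1? Two groups: a benzene ring with a cyano group para to the point of attachment, and a vinyl group, in which C7 is double-bonded to the methylene end C6. You have a chain of seven carbons, C8, C2, C10, C1, C4, C7 and C6, with a methyl group at one end, a methylene group at the other, and three double bonds alternating with single bonds between them. The aryl group is the one substituent on that chain, and it stands on C4. The cyano group is bonded to no atom of the chain.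

Which bonds change? H8-C8 breaks and H8-C6 forms. C8-C2 rises to a double bond, C10-C1 rises to a double bond, and C4-C7 rises to a double bond. C2-C10 drops to a single bond, C1-C4 drops to a single bond, and C7-C6 drops to a single bond.

What is new in the product? C6 now bears three hydrogens as a methyl group, C8 is a methylene end, and the aryl-bearing C4 now has its double bond to C7.

Barriers from the reactant at its lowest located minimum, in electronic energy, in the gas phase, on geometries optimised at B3LYP-D3(BJ)/def2-SVP. Between B3LYP-D3(BJ)/def2-SVP and B3LYP-D3(BJ)/def2-TZVP this step's barrier moves by +2.1 kcal/mol: from 21.7 kcal/mol to 23.8 kcal/mol. In its class, 151 steps computed alike, the same change comes to +2.1 kcal/mol in the median and to between +1.8 kcal/mol and +2.7 kcal/mol in eight of ten: this step lies inside that span. In eight of ten or more of these steps the class's median, added to the barrier at B3LYP-D3(BJ)/def2-SVP, gave the barrier at B3LYP-D3(BJ)/def2-TZVP to within 0.6 kcal/mol: on a next step of the class computed alike allow for that much. Tried on this step: 23.8 kcal/mol expected, 23.8 kcal/mol found at B3LYP-D3(BJ)/def2-TZVP: off by 0.0 kcal/mol, inside the allowance.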